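Ethyl member: `CC[N+:8](=[CH2:7])[O-:9].CCS(=O)(=O)[C:1]#[N:4]>>CCS(=O)(=O)[C:1]1=[N:4][CH2:7][N:8](CC)[O:9]1`

Cyclopropyl member: `C1CC1[N+:8](=[CH2:7])[O-:9].CCS(=O)(=O)[C:1]#[N:4]>>CCS(=O)(=O)[C:1]1=[N:4][CH2:7][N:8](C2CC2)[O:9]1`

As drawn, from left to right, either reaction is a 1,3-dipolar cycloaddition of a nitrone to a cyano group.

One swap separates the two drawings: the ethyl group on N8 in the ethyl member is a cyclopropyl group in the cyclopropyl member. Now the molecules. Each member starts from a nitrone: a methylene end, C7, double-bonded to N8, which bears the positive formal charge, with O9 on N8 bearing the negative one. The partner is identical in both members: a sulfone with an ethyl group on one side of the sulfur and a cyano group on the other, C1 triple-bonded to N4. Two bonds form, C7-N4 and O9-C1, and no bond breaks as drawn. C7-N8 drops to a single bond. N4-C1 is a double bond in the product. The changed group sits on N8. That atom forms no new bond, and it stands directly next to C7 and O9, the two nitrone atoms that do. Each product is a neutral five-membered ring running C1, N4, C7, N8, O9. The ethylsulfonyl group stays on C1, and N8 keeps its ethyl or cyclopropyl group.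

Gaps of 1.0 kcal/mol or less are left uncalled; both levels are asked on one set of geometries, optimised at B3LYP-D3(BJ)/def2-SVP; the kind of energy and the medium stay the same throughout: electronic energy, in the gas phase; the zero of both barriers is the separated molecules.

At M06-2X/def2-TZVP the calculation gives 4.5 kcal/mol for the ethyl member and 6.0 kcal/mol for the cyclopropyl member; the ethyl member's is the lower by 1.5 kcal/mol.

At ωB97M-V/def2-TZVP, the ethyl member has a barrier of 4.0 kcal/mol and the cyclopropyl member one of 4.9 kcal/mol; the gap, 0.9 kcal/mol, is too close to call.

The barriers move by -0.5 kcal/mol for the ethyl member and by -1.1 kcal/mol for the cyclopropyl member between M06-2X/def2-TZVP and ωB97M-V/def2-TZVP: the gap (the cyclopropyl member's barrier less the ethyl member's) goes from +1.5 kcal/mol to +0.9 kcal/mol and so moves by 0.6 kcal/mol.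

Across 46 counted pairs of 40 reactions in this class, by size, the median move is 1.3 kcal/mol for a barrier and 0.3 kcal/mol for a gap, and eight gaps of ten move by 0.5 kcal/mol or less; 31 of the pairs have a gap that is called at M06-2X/def2-TZVP: at ωB97M-V/def2-TZVP the order is kept in 29 of these, turned round in none and too close to call in 2; this pair is one of those counted.

For a further pair of this class, the estimate of the gap at ωB97M-V/def2-TZVP is the gap at M06-2X/def2-TZVP, to within 0.5 kcal/mol in eight cases of ten; a single barrier is another matter: its median move, 1.3 kcal/mol, is at least twice the gap's, 0.3 kcal/mol; these numbers are on the change of level alone, not on how true either level is.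

This pair's own move of the gap, 0.6 kcal/mol, lies beyond the 0.5 kcal/mol of eight in ten; the ethyl member has the lower barrier at M06-2X/def2-TZVP; at ωB97M-V/def2-TZVP the two are too close to call.

How often such an estimate holds was counted on some computed cases of the class; for further cases it may hold less often.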